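`C[C:7]#[N+:3][O-:2].CC(=O)O[CH:1]=[C:9](C)C`

The ring in which everything happens has five atoms: C7, N3 and O2 from one partner, C1 and C9 from the other. The three-atom partner is `C[C:7]#[N+:3][O-:2]`, a methyl group on C7, then N3 carrying the formal positive charge and O2 the negative one. The alkene partner is `CC(=O)O[CH:1]=[C:9](C)C`. Its C1 bears a hydrogen and the acetoxy group, its C9 bears two methyl groups. The product is `CC(=O)O[C@@H:1]1[C:7](C)=[N:3][O:2][C:9]1(C)C`, a five-membered ring with the acetoxy group still on C1 and the two methyl groups still on C9.

Reading the drawings side by side gives the list of changes. C7-C1 forms and O2-C9 forms, so the chain of three atoms is tied to both ends of the alkene. The triple bond C7-N3 drops to a double bond, and the double bond C1-C9 drops to a single bond. No atom or group leaves.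

That leaves the questions a chemist wants answered when planning around such a ring closure. How does the change of the bonds spread over the path? Where on the path does the top of the hill lie? How high is that hill? And how long are the two new bonds at a point near the start and at a point near the end?

Two conventions come first. For everything said below on bonding, the charges are IAO charges and the bond orders are of Wiberg's kind, in the IAO basis. For the heights, energies are given in electronic energy at B3LYP-D3(BJ)/def2-SVP in the gas phase, unless something else is named, and a barrier is counted from the complex of the two partners.

On the spread of the changes, along the path the bonds change in one stage. The two new bonds each have a marker of their own. C7-C1 reaches half of its change at 43% of the stretch of the path in which the bonds change. O2-C9 reaches half of its change at 53% of that stretch.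

Now walk the path from the reactant end and look at the two gaps that have to close, the one between C7 and C1 and the one between O2 and C9. 3% into the stretch of the path in which the bonds change, the electronic energy at B3LYP-D3(BJ)/def2-SVP in the gas phase stands at 12.9 kcal/mol above the complex of the two partners; C7-C1 is 2.53 Å long (bond order 0.06), O2-C9 is 2.54 Å long (0.05).

The next thing to look for is the summit. In the calculation, the transition state comes at 31% of the stretch of the path in which the bonds change, and judged by how far the bond changes have come, the transition state is early. The height of that summit comes out as a barrier of 19.7 kcal/mol in electronic energy above the complex of the two partners at B3LYP-D3(BJ)/def2-SVP in the gas phase. On the same geometries, the second method gives a barrier of 21.9 kcal/mol in electronic energy above the complex of the two partners at ωB97M-V/def2-TZVP//B3LYP-D3(BJ)/def2-SVP in the gas phase.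

Beyond the summit, the thing to watch is again the pair of closing gaps, now on the product side, along with where the energy stands against the starting complex. 74% into the stretch of the path in which the bonds change, the electronic energy at B3LYP-D3(BJ)/def2-SVP in the gas phase stands at 6.3 kcal/mol below the complex of the two partners; C7-C1 is 1.69 Å long (bond order 0.87), O2-C9 is 1.92 Å long (0.63).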